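The question: which bonds change in `O=C(C(F)(F)F)[C:4]1=[CH:8][C@@H:9]2O[C@H:2]1[CH:5]=[CH:6]2>>O=C(C(F)(F)F)[C:4]#[CH:8].o1[cH:9][cH:6][cH:5][cH:2]1`, and how high is the barrier of this step?

No new bond between unjoined atoms is needed: C9-C8 and C2-C4 break, and four further bonds change their order. Start from the reactant, `O=C([C:4]1=[CH:8][C@H:9]2[CH:6]=[CH:5][C@@H:2]1O2)C(F)(F)F`. The carbons C2, C4, C8, C9, C6 and C5 make a six-membered ring, and one oxygen atom bridges C2 and C9, which gives two five-membered rings that share this oxygen. The six-membered ring holds two double bonds, C4-C8 and C6-C5. C4 bears the trifluoroacetyl group, C8 bears one hydrogen, and C2 and C9 each bear one hydrogen besides the bridging oxygen. C2-C4 therefore links a bridgehead to the end of one double bond that carries the trifluoroacetyl group, and C9-C8 links the other bridgehead to the end that bears the hydrogen.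

With these two bonds broken, the skeleton parts into two molecules. C4 and C8 leave as `[CH:8]#[C:4]C(=O)C(F)(F)F`: C4-C8 rises to a triple bond, and the trifluoroacetyl group stays on C4. The other four ring carbons stay joined to each other and to the oxygen as furan, `[cH:5]1[cH:6][cH:9]o[cH:2]1`, a five-membered ring. In it C9-C6 rises to a double bond, C5-C2 rises to a double bond, and C6-C5 drops to a single bond. Counted along the six-membered ring as drawn, all six of its bonds change: two break and four change their order. The trifluoroacetyl group and the two bonds to the bridging oxygen stay as drawn on both sides.

Each number in a solvent rests on single points at the gas-phase geometries, in electronic energy at B3LYP-D3(BJ)/def2-SVP, and is set against the gas phase; the barrier is counted from the minimum at the reactant end of the path; up to 0.5 kcal/mol counts as about the same. For the cleavage of this bicycle into its two products, the calculation finds a barrier of 30.7 kcal/mol in the gas phase. Acetonitrile lowers the barrier by 3.8 kcal/mol in the conductor-like model and lowers it by 3.7 kcal/mol in SMD. Toluene lowers the barrier by 1.9 kcal/mol in the conductor-like model and lowers it by 1.5 kcal/mol in SMD. In the conductor-like model the barrier comes out 1.9 kcal/mol lower in acetonitrile than in toluene. By charge is meant the IAO charge. The labelled atoms are the carbons C2, C4, C5, C6, C8 and C9 as drawn, and at them C9-C8 and C2-C4 break, C9-C6 and C5-C2 rise to double bonds, C4-C8 rises to a triple bond and C6-C5 drops to a single bond. At the transition state the labelled atoms bear 0.12 e more charge, signs aside, than at the reactant end of the path. Take 100 steps computed alike whose labelled atoms bear over 0.10 e more charge, signs aside, at the transition state: acetonitrile in the conductor-like model lowers the barrier in 64 of them, leaves it about the same in 20 and raises it in 16; this step is among the 64 with the lower barrier; in SMD acetonitrile lowers this step's barrier. This step's gas-phase barrier is better taken from ωB97M-V/def2-TZVP, which on the same geometries gives 39.0 kcal/mol.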